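`C[N:4]1[C:3](=[O:8])[C:5](=O)[C:2](Cl)=[C:1]1c1c(F)c(F)c(F)c(F)c1F>>C/[N:4]=[C:1](\c1c(F)c(F)c(F)c(F)c1F)[C:2](Cl)=[C:5]=O.[C-:3]#[O+:8]`

`C[N:4]1[C:3](=[O:8])[C:5](=O)[C:2](Cl)=[C:1]1C1CCCC1>>C/[N:4]=[C:1](\C1CCCC1)[C:2](Cl)=[C:5]=O.[C-:3]#[O+:8]`

The two reactions drawn here belong to one class: read from left to right, each is a loss of carbon monoxide from a pyrrole-2,3-dione to an imidoylketene.

What stays the same in both reactions is the ring and what happens to it. Each starting molecule is a five-membered ring of N4, C3, C5, C2 and C1. N4 carries a methyl group, C3 and C5 are neighbouring ring carbonyl carbons, with O8 on C3, and C2 carries the chlorine and is double-bonded to C1. In both the pentafluorophenyl member and the cyclopentyl member, two ring bonds break: N4-C3 and C3-C5. That frees C3 and O8 as a separate small molecule; C3-O8 is drawn double in the ring and triple in carbon monoxide. What remains of the ring opens into a chain. N4-C1 rises to a double bond, which makes the imine end of the chain. C5-C2 rises to a double bond, which makes the ketene end, and C2-C1 drops to a single bond. The chlorine stays on C2 and the methyl group stays on N4.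

The one group that is changed sits on C1: a benzene ring with five fluorines in the pentafluorophenyl member, a saturated five-membered carbon ring in the cyclopentyl member. C1 is itself a reacting atom, with its bonds to N4 and C2 both changing order, and it stands next to N4, the atom that parts from C3. The products in each case are the open-chain imidoylketene and carbon monoxide.

At 1.0 kcal/mol or less a gap counts as too close to call; both members' barriers are counted from the reactant at its lowest located minimum; both levels use one set of geometries, optimised at B3LYP-D3(BJ)/def2-SVP; the barriers are given in electronic energy, in the gas phase.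

At M06-2X/def2-TZVP the calculation gives 46.1 kcal/mol for the pentafluorophenyl member and 50.5 kcal/mol for the cyclopentyl member; the gap is 4.4 kcal/mol, and the lower barrier is the pentafluorophenyl member's.

At ωB97M-V/def2-TZVP the barrier is 45.6 kcal/mol for the pentafluorophenyl member and 50.2 kcal/mol for the cyclopentyl member; the gap is 4.6 kcal/mol, and the lower barrier is the pentafluorophenyl member's.

From M06-2X/def2-TZVP to ωB97M-V/def2-TZVP the pentafluorophenyl member's barrier moves by -0.5 kcal/mol and the cyclopentyl member's by -0.3 kcal/mol; taken as the cyclopentyl member's barrier less the pentafluorophenyl member's, the gap is +4.4 kcal/mol at M06-2X/def2-TZVP and +4.6 kcal/mol at ωB97M-V/def2-TZVP, a move of 0.2 kcal/mol.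

Over 218 counted pairs, made of 155 reactions of this class, a barrier's move has a median size of 0.2 kcal/mol, a gap's move one of 0.3 kcal/mol, and eight of ten gaps move by no more than 0.8 kcal/mol; among the 142 pairs with a called gap at M06-2X/def2-TZVP the order is the same at ωB97M-V/def2-TZVP for 131, the other way round for none and too close to call for 11; this pair is one of those counted.

With a further pair of the class in view, take the gap at M06-2X/def2-TZVP as the estimate of the gap at ωB97M-V/def2-TZVP, usually to within 0.8 kcal/mol; the barriers themselves move no further in this class: 0.2 kcal/mol in the median against 0.3 kcal/mol; these numbers leave aside how near either level comes to the truth.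

For this pair the gap's move is 0.2 kcal/mol: within the 0.8 kcal/mol that covers eight cases of ten; the order of the two holds, with the pentafluorophenyl member the lower at M06-2X/def2-TZVP as at ωB97M-V/def2-TZVP.

How often such an estimate holds was counted on some computed cases of the class; for further cases it may hold less often.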